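`CCS[C@H]1C[C@@:1]2(C)[N:6]=[CH:5][C@@H:8]1[N:9]=[N:4]2>>CCS[C@H]1C[C:1](C)=[N:6][CH:5]=[CH:8]1.[N:9]#[N:4]`

`C[C@:1]12C[C@H](C3CC3)[C@H:8]([CH:5]=[N:6]1)[N:9]=[N:4]2>>C[C:1]1=[N:6][CH:5]=[CH:8][C@@H](C2CC2)C1.[N:9]#[N:4]`

Taken from left to right as drawn, each of the two reactions is a retro-Diels-Alder loss of dinitrogen from the bridged adduct of an azine and an alkene or allene.

The single change between the two structures is one group: the ethylthio member bears an ethylthio group where the cyclopropyl member bears a cyclopropyl group. On the left-hand side of each reaction stands one bridged bicyclic molecule, with C1 and C8 as its bridgeheads. C1 carries a methyl group, and C8 carries a hydrogen. Three bridges of two atoms each join these bridgeheads: N4 and N9, double-bonded to each other, with N4 on C1 and N9 on C8; N6 and C5, also double-bonded to each other, with N6 on C1 and C5 on C8; and a methylene carbon on C1 linked to an unlabelled ring carbon on C8. The right-hand side holds two molecules: dinitrogen, made up of N4 and N9, and a six-membered ring with one nitrogen atom. In both reactions C1-N4 and N9-C8 break. C1-N6 rises to a double bond, C8-C5 rises to a double bond, C5-N6 drops to a single bond, and N4-N9 rises to a triple bond. On both sides the changed group sits on the unlabelled ring carbon next to C8.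

Lower means more negative or less positive, and a lower member is named only where the two differ by more than 1.0 kcal/mol; right-hand side less left-hand side, taken between the separate, relaxed molecules of the two sides: that is either member's reaction energy; what is compared throughout is the electronic reaction energy in the gas phase; reactants and products keep the structures optimised at B3LYP-D3(BJ)/def2-SVP, at whichever level their energy is computed.

At B3LYP-D3(BJ)/def2-SVP, -34.0 kcal/mol is computed as the reaction energy of the ethylthio member, -31.5 kcal/mol as that of the cyclopropyl member; the difference comes to 2.5 kcal/mol, and the lower value belongs to the ethylthio member.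

At ωB97M-V/def2-TZVP the ethylthio member shows a reaction energy of -35.5 kcal/mol, the cyclopropyl member one of -34.1 kcal/mol: the ethylthio member is lower in reaction energy by 1.4 kcal/mol.

Run the cyclopropyl member's reaction forwards and the ethylthio member's backwards, on paper: the energy of that exchange is the cyclopropyl member's reaction energy less the ethylthio member's.

On going from B3LYP-D3(BJ)/def2-SVP to ωB97M-V/def2-TZVP the reaction energy of the ethylthio member shifts by -1.5 kcal/mol, the one of the cyclopropyl member by -2.6 kcal/mol; the difference reads +2.5 kcal/mol at B3LYP-D3(BJ)/def2-SVP and +1.4 kcal/mol at ωB97M-V/def2-TZVP and so changes by 1.1 kcal/mol.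

For this class the count runs over 416 pairs, which draw on 385 reactions: a reaction energy shifts by 3.1 kcal/mol in the median, a difference by 0.2 kcal/mol (sizes only); eight in ten differences change by 0.5 kcal/mol at most; a lower member is named at B3LYP-D3(BJ)/def2-SVP in 191 pairs; at ωB97M-V/def2-TZVP that member stays lower in 168, gives way in none, and the call is too close in 23; the pairs counted for the class include this pair.

If a pair is a new one of this class, the difference at B3LYP-D3(BJ)/def2-SVP is kept as the estimate at ωB97M-V/def2-TZVP, with 0.5 kcal/mol either way covering eight cases out of ten; in 168 of the 191 ranked pairs the lower member stays the same; a difference changes by 0.2 kcal/mol in the median, a reaction energy on its own shifts by 3.1 kcal/mol: at least twice as much; agreement between the two settings is counted; the accuracy of either level is a separate matter.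

For this pair the rule is off by 1.1 kcal/mol, a miss outside the 0.5 kcal/mol that covers eight pairs in ten; and the ethylthio member keeps the lower reaction energy from B3LYP-D3(BJ)/def2-SVP to ωB97M-V/def2-TZVP.

How often such an estimate holds was counted on some computed cases of the class; for further cases it may hold less often.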